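`CO[c:7]1[cH:9][cH:6][cH:8]c(=O)[o:3]1.CC(=O)[C:5]#[CH:10]`

The bonds to be made and broken at C8, C5, C7 and C10 are read from the labelled reaction `CO[c:7]1[cH:9][cH:6][cH:8]c(=O)[o:3]1.CC(=O)[C:5]#[CH:10]>>CO[C@:7]12[CH:9]=[CH:6][C@H:8](C(=O)[O:3]1)[C:5](C(C)=O)=[CH:10]2`. The step drawn here, read from left to right, is a Diels-Alder reaction of a 2-pyrone with an alkyne. The left side holds two molecules. One is a lactone, a six-membered ring of O3, a carbonyl carbon and the four carbons C7, C9, C6 and C8; a methoxy group sits on C7, and C8 carries a hydrogen and is bonded to the carbonyl carbon. The other is a terminal alkyne, with an acetyl group on C5 and a hydrogen on C10. Two new bonds form, C8-C5 and C7-C10, and no connection between two atoms is lost. In an alternating drawing of the ring, C9-C7 and C8-C6 are double bonds and C6-C9 is single. C9-C7 drops to a single bond, C8-C6 drops to a single bond, and C6-C9 rises to a double bond. C5-C10, a triple bond in the alkyne, is a double bond in the product. The product is one bicyclic lactone: the bridgeheads C7 and C8 are linked by three two-atom bridges, namely C9 and C6, C10 and C5, and O3 and the carbonyl carbon. C7 there carries two oxygens, that of the methoxy group and O3, beside C9 and C10. The two levels differ in how the energy is computed, not in the structures: the geometries are those of B3LYP-D3(BJ)/def2-SVP; the comparison is of electronic energies in the gas phase; a reaction energy is the difference between the separate, relaxed molecules of the two sides. From B3LYP-D3(BJ)/def2-SVP to B3LYP-D3(BJ)/def2-TZVP this step's reaction energy goes from -36.6 kcal/mol to -30.0 kcal/mol; the shift is +6.6 kcal/mol. For this class (389 counted steps), the median shift is +7.0 kcal/mol and eight of ten fall between +6.3 kcal/mol and +8.0 kcal/mol; this step is among those counted and lies inside that span. For a further step in this class, its reaction energy at B3LYP-D3(BJ)/def2-SVP plus 7.0 kcal/mol stands for the one at B3LYP-D3(BJ)/def2-TZVP, usually to within 1.0 kcal/mol (how far that span reaches from its median); the margin tells how well the one level can stand in for the other in this class, not how accurate either is. On this step: -36.6 kcal/mol plus 7.0 kcal/mol gives -29.6 kcal/mol; at B3LYP-D3(BJ)/def2-TZVP the calculation gives -30.0 kcal/mol; the two values lie 0.4 kcal/mol apart, inside the margin.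

How often such an estimate holds was counted on some computed cases of the class; for further cases it may hold less often.

For steps of this kind the more reliable ωB97M-V/def2-TZVP puts the reaction energy about 9 kcal/mol lower than B3LYP-D3(BJ)/def2-TZVP does, which would make it about -39 kcal/mol for this step.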